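`COC(=O)c1ccc([C@@H:3]2[CH2:7][C:2](C(F)(F)F)=[N:5]2)cc1>>COC(=O)c1ccc(/[CH:3]=[N:5]/[C:2](C(F)(F)F)=[CH2:7])cc1`

`CCC(=O)[C@H:3]1[CH2:7][C:2](C(F)(F)F)=[N:5]1>>CCC(=O)/[CH:3]=[N:5]/[C:2](C(F)(F)F)=[CH2:7]`

The two reactions shown share their class: either one, taken from left to right as drawn, is a four-electron ring opening of a 1-azetine.

One group separates the two structures: on C3, the 4-(methoxycarbonyl)phenyl member carries a 4-(methoxycarbonyl)phenyl group where the propanoyl member carries a propanoyl group. The left-hand side of each reaction is a single molecule built on a four-membered ring of C3, C7, C2 and N5. In that ring, C2 and N5 are joined by a double bond, C2 bears the trifluoromethyl group, C7 is a methylene carbon, and C3 bears one hydrogen besides its group. The right-hand side is one open chain running from C3 through N5 and C2 to a methylene end at C7. In both members the C7-C3 bond breaks, and the ring is gone with it. The C7-C2 bond rises to a double bond, and the N5-C3 bond rises to a double bond. The C2-N5 bond drops to a single bond. The changed group sits directly on C3 on both sides, and C3 is one of the atoms whose bonds change: a ring carbon on the left, a carbon of the N5-C3 double bond on the right. In the 4-(methoxycarbonyl)phenyl member, a benzene ring carbon is bonded to C3, and the ester group stands at the opposite corner of that ring. In the propanoyl member, the carbonyl carbon is bonded to C3, and the ethyl end lies beyond it.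

The four reaction energies are electronic energies, computed for the gas phase; the structures of reactants and products were optimised once, at B3LYP-D3(BJ)/def2-SVP, and both levels use them; a difference of 1.0 kcal/mol or less is too close to call; above that, the lower reaction energy is the more negative or less positive one; for both members the reaction energy is taken between the reactant and the product, each at its lowest located minimum, right-hand side less left-hand side.

For the reaction energy at B3LYP/def2-SVP the calculation returns -14.8 kcal/mol for the 4-(methoxycarbonyl)phenyl member and -9.9 kcal/mol for the propanoyl member: a difference of 4.9 kcal/mol, and the 4-(methoxycarbonyl)phenyl member lies lower.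

Taken at B3LYP-D3(BJ)/def2-SVP, the reaction energy is -14.6 kcal/mol in the 4-(methoxycarbonyl)phenyl member's case and -10.0 kcal/mol in the propanoyl member's: the 4-(methoxycarbonyl)phenyl member is lower in reaction energy by 4.6 kcal/mol.

Subtracting the 4-(methoxycarbonyl)phenyl member's reaction energy from the propanoyl member's gives the energy of a formal exchange: the propanoyl member's reaction forwards, the 4-(methoxycarbonyl)phenyl member's backwards.

From B3LYP/def2-SVP to B3LYP-D3(BJ)/def2-SVP, +0.2 kcal/mol is the shift of the 4-(methoxycarbonyl)phenyl member's reaction energy and -0.1 kcal/mol that of the propanoyl member's; that takes the difference from +4.9 kcal/mol to +4.6 kcal/mol: a change of 0.3 kcal/mol.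

From 336 reactions of this class 399 pairs were formed and counted: a reaction energy shifts by 1.0 kcal/mol in the median, a difference by 0.3 kcal/mol (sizes only); eight in ten differences change by 0.7 kcal/mol at most; a lower member is named at B3LYP/def2-SVP in 312 pairs; at B3LYP-D3(BJ)/def2-SVP that member stays lower in 297, gives way in 1, and the call is too close in 14; this pair was itself counted.

If a further pair from the class is to be judged, the difference at B3LYP-D3(BJ)/def2-SVP can be put equal to the one at B3LYP/def2-SVP, a rule that is off by 0.7 kcal/mol or less eight times out of ten; of the 312 ranked pairs the ranking survives in 297; single reaction energies are shifted at least twice as much, 1.0 kcal/mol against 0.3 kcal/mol in the median; the accuracy of either level is not what these counts test.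

This pair's own difference changes by 0.3 kcal/mol between the two settings, within the rule's 0.7 kcal/mol; the 4-(methoxycarbonyl)phenyl member stays the lower member, at B3LYP/def2-SVP and at B3LYP-D3(BJ)/def2-SVP.

How often such an estimate holds was counted on some computed cases of the class; for further cases it may hold less often.

B3LYP-D3(BJ)/def2-SVP puts the reaction energies too low: on the same geometries ωB97M-V/def2-TZVP gives -7.6 kcal/mol for the 4-(methoxycarbonyl)phenyl member and -4.0 kcal/mol for the propanoyl member.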